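`[NH:3]([C:4](=[O:8])[c:5]1[cH:7]ccnc1)[c:6]1c2c(cccc2)cc[c:2]1C(C(F)(F)F)(C(F)(F)F)O`

The part that moves is the bond C4-N3. I start at C4, which carries O8 and a pyridine ring through C5. At N3 I find H3 and a naphthalene ring through C6. The neighbouring ring atom C2 carries a carbon bearing a hydroxyl and trifluoromethyl groups. I draw it out: `[NH:3]([C:4](=[O:8])[c:5]1[cH:7]ccnc1)[c:6]1c2c(cccc2)cc[c:2]1C(C(F)(F)F)(C(F)(F)F)O`. The step is a rotation about the carbon-nitrogen bond in an N-aryl amide. A blind forecast came first, then the calculation. The origin of both geometries and energies is OrbMol v2 (a neural network potential).

The forecaster saw the kind of step, the drawing and a short note on the start, and no number. It reasoned that the turn carried this secondary amide from its usual form, with the aryl carbon C6 syn to O8, to a less favoured form, and that the partial double bond had to break at the saddle. The naphthalene could have competed for the nitrogen lone pair and eased the barrier, but its ortho neighbours twisted it out of the amide plane, while the electron-poor pyridine made the carbonyl pull harder on nitrogen. The decisive feature, it judged, was the acidic hydroxyl on the fluorinated carbon attached to C2, which could reach O8 in the starting geometry and hold a strong hydrogen bond that the rotation would lose. At the saddle that hydroxyl could partly repay the loss by donating to the pyramidal nitrogen, so it did not charge the full penalty to the barrier. In the end form the pyridine lay against the twisted naphthalene and gave some stacking, yet the forecaster still judged that form clearly uphill. It also pictured C4-N3 stretching toward a single bond at the saddle.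

Now the calculation. In the starting form C6 stands on the side of O8, and in the final form H3 does. I follow the torsions. In the starting form the torsion O8-C4-N3-C6 is about -15°, at the top of the barrier -84°, in the final form about 165°. The dihedral angle O8-C4-N3-H3 reads 33° at the top of the barrier, against about -170° in the starting form and about 5° in the final form. Now the energies. Values are gas-phase electronic energy, measured from the starting form, where nothing else is named. The path crosses a saddle point 20.9 kcal/mol above the start in electronic energy. The path was followed from a single starting conformer. I also read a barrier of 21.3 kcal/mol in free energy (298 K, one atmosphere, Grimme's treatment of low modes). The step ends 1.1 kcal/mol above its start in electronic energy. The free energy of the step at 298 K comes to 1.2 kcal/mol. I note a return barrier of 19.8 kcal/mol in electronic energy too. OrbMol v2 was built to copy ωB97M-V with def2-TZVPD.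

What does the bond itself do? C4-N3 is 1.45 Å at the top of the barrier, against 1.37 Å in the starting form and 1.37 Å in the final form. C4-O8 stays at 1.21 Å throughout. And the nitrogen? The sum of the three bond angles at N3 reads about 330° at the top of the barrier, against 355° in the starting form and 357° in the final form. At the top of the barrier C6 and H3 straddle the carbonyl plane and lean toward O8. What does the naphthalene do? A turn about N3-C6 comes with the motion. The tilt about N3-C6, counted from flat, goes from about 75° in the starting form to about 75° at the top of the barrier and to about 65° in the final form. And the pyridine? C4-C5 turns as well on the way. In the starting form the departure from flat about C4-C5 is about 25°, at the top of the barrier about 50°, in the final form about 35°. Just one of the two ways over the top was calculated.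

I hold the forecast against all this. The forecast of 19.0 kcal/mol for the barrier in electronic energy ended up 1.9 kcal/mol too low. For end minus start in electronic energy the guess stood at 6.0 kcal/mol, 4.9 kcal/mol too high. The guess of 1.43 Å for the axis at the transition state turned out 0.02 Å too short.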